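The alkyne `COC(=O)[C:6]#[C:8]C(F)(F)F` has no hydrogen on either of its triple-bonded carbons: C6 bears a methyl ester group, joined through its carbonyl carbon, and C8 bears a trifluoromethyl group. The partner `[CH2:7]=[S+:4][O-:3]` is a chain of three atoms, C7, S4 and O3. C7 is a methylene end with two hydrogens, double-bonded to S4. S4 carries a formal positive charge, and O3, singly bonded to S4, carries a formal negative charge. Neither S4 nor O3 has any further substituent. The whole reaction as drawn is `[CH2:7]=[S+:4][O-:3].COC(=O)[C:6]#[C:8]C(F)(F)F>>COC(=O)[C:6]1=[C:8](C(F)(F)F)[O:3][S:4][CH2:7]1`. As drawn, from left to right, this step is a 1,3-dipolar cycloaddition of a sulfine (a thiocarbonyl oxide) to an alkyne.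

The two ends of the chain, C7 and O3, are the atoms that take up new partners, and S4 in the middle takes up none. Two bonds form, and none breaks as drawn. C7-C6 is a new carbon-carbon bond, joining the methylene end to the alkyne carbon that bears the ester group. O3-C8 is a new carbon-oxygen bond, joining the oxygen end to the alkyne carbon that bears the trifluoromethyl group. C7-S4 drops to a single bond. C6-C8, a triple bond in the alkyne, is drawn as a double bond in the product. The product `COC(=O)[C:6]1=[C:8](C(F)(F)F)[O:3][S:4][CH2:7]1` has a new ring of five atoms: C6, C7, S4, O3 and C8. The ester group and the trifluoromethyl group sit on the two carbons of its double bond, C7 is a ring methylene between C6 and S4, and S4 and O3 carry no formal charge.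

B3LYP-D3(BJ)/def2-SVP for energies, geometries and harmonic frequencies alike, ideal gases at 298.15 K and 1 atm each; in this class two molecules meet at the saddle point, and barriers count from the separated molecules. From electronic to Gibbs free energy a barrier adds three changes: zero-point energy, thermal enthalpy, and entropy times minus the temperature. A correction of +14.9 kcal/mol leads from 6.4 kcal/mol in electronic energy to 21.3 kcal/mol in free energy. Two molecules become one unit at the saddle point, so free motion turns into vibration: the entropy term alone comes to +14.3 kcal/mol. 615 reactions counted for the class: a median correction of +13.8 kcal/mol, four in five between +12.6 kcal/mol and +15.3 kcal/mol; here it lies inside that range. Adding 13.8 kcal/mol to the electronic barrier of each of these reactions gave the one in free energy to within 1.5 kcal/mol in at least four cases in five: the margin to keep. For this reaction the sum is 20.2 kcal/mol, the computed barrier 21.3 kcal/mol: a gap of 1.1 kcal/mol, inside the margin. Oxidised sulfur needs a larger basis than def2-SVP. On the same geometries the more reliable ωB97M-V/def2-TZVP gives this step an electronic barrier of 16.2 kcal/mol.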